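Read the drawing first: `CCC(=O)[C:10]1=[CH:2][CH2:13][CH2:9][CH:6]=[C:3]1C.[CH:4]#[CH:5]>>CCC(=O)[c:10]1[cH:2][cH:13][cH:9][cH:6][c:3]1C.[CH2:4]=[CH2:5]`. Partner A is `CCC(=O)[C:10]1=[CH:2][CH2:13][CH2:9][CH:6]=[C:3]1C`, which bears H9, C2, C3, C6, H13, C9, C10 and C13, and partner B is `[CH:4]#[CH:5]`, which bears C4 and C5. The moving hydrogens H13 and H9 sit on C13 and C9, the two neighbouring saturated ring carbons, and neither of these carries a substituent. C13 is bonded to C2, which is double-bonded to C10, and C10 bears the ketone group with its ethyl end. On the other side, C9 is bonded to C6, which is double-bonded to C3, and C3 bears the methyl group. C4 and C5 each carry one hydrogen and nothing else.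

The step drawn here, read from left to right, is a transfer of two hydrogens from a cyclohexadiene to an alkyne, drawn as one step. Two bonds form, H13-C4 and H9-C5, and two break, H13-C13 and C9-H9. The triple bond C4-C5 drops to a double bond, and the six-membered ring of partner A ends as a benzene ring. Does each hydrogen travel on its own schedule? Where between reactant and product does the saddle point lie? What does it cost to bend each partner into shape? How high is the climb, and where does it end?

The optimised saddle point has lengths of 1.50 Å for H13-C4 and 1.53 Å for H9-C5 and 1.26 Å for H13-C13 and 1.24 Å for C9-H9 at the transition state. The two ring bonds began at an H13-C13 distance of 1.11 Å at the reactant end of the path and a C9-H9 distance of 1.10 Å. The path runs in one stage. On the ring side, along the path H13-C13 and C9-H9 change together, and on the alkyne side, along the path H13-C4 and H9-C5 change together. As a yardstick for progress, charges are IAO charges and bond orders are Wiberg bond orders in the IAO basis, at B3LYP-D3(BJ)/def2-SVP. On average the four forming and breaking bonds stand at 34% of their change in bond order at the transition state, and this is an early transition state.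

Now the energies: energies are given in electronic energy at ωB97M-V/def2-TZVP//B3LYP-D3(BJ)/def2-SVP in the gas phase and a barrier is counted from the separated molecules, unless something else is named. Getting the partners into shape comes first. The electronic distortion energy of partner A at B3LYP-D3(BJ)/def2-SVP in the gas phase, 24.9 kcal/mol, is larger than that of partner B, 13.4 kcal/mol. The two bent partners then meet with an electronic interaction energy of -14.2 kcal/mol between the two distorted partners at the transition state at B3LYP-D3(BJ)/def2-SVP in the gas phase. The climb comes out as a 35.2 kcal/mol barrier in electronic energy above the separated molecules at ωB97M-V/def2-TZVP//B3LYP-D3(BJ)/def2-SVP in the gas phase. The step ends at a -49.7 kcal/mol reaction energy in electronic energy between the separate, relaxed molecules of the two sides at ωB97M-V/def2-TZVP//B3LYP-D3(BJ)/def2-SVP in the gas phase.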